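Take the ethoxy case as drawn: `CC(C)(C)[C:7]#[N+:8][CH2-:6].CCO[C:2]#[CH:1]>>CCO[C:2]1=[CH:1][CH2:6][N:8]=[C:7]1C(C)(C)C`. The nitrile ylide `[CH2-:6][N+:8]#[C:7]C(C)(C)C` has its tert-butyl group on C7 and a bare methylene end at C6, which bears the formal negative charge. N8 stands between them and bears the formal positive charge. The alkyne partner has a hydrogen on C1 and the ethoxy group on C2. Two bonds form, C7-C2 and C6-C1. The product is a five-membered ring, and the alkyne's triple bond ends up as its carbon-carbon double bond, while C7-N8 also drops from a triple to a double bond.

The cyclopropyl case is the same reaction with one group swapped: `CC(C)(C)[C:7]#[N+:8][CH2-:6].C1CC1[C:2]#[CH:1]>>CC(C)(C)[C:7]1=[N:8][CH2:6][CH:1]=[C:2]1C1CC1`. That group sits directly on C2, an atom that gains a bond. Ethoxy joins C2 through oxygen, and cyclopropyl joins it through a ring carbon. In both products, the tert-butyl group and the varied group sit on neighbouring ring carbons.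

The forecaster reasoned that the nitrile ylide would feed electrons into the alkyne. It reasoned that a cyclopropyl group would be a weak donor and would leave the alkyne close to an ordinary hydrocarbon. The ethoxy oxygen should push its lone pair into the triple bond, and that push should work against a partner that wants to give electrons. The forecaster expected the cyclopropyl member to have the lower barrier, and it guessed a definite size for the gap.

The setting, unless another is named: electronic energy, ωB97M-V/def2-TZVP//B3LYP-D3(BJ)/def2-SVP, the gas phase, with a barrier measured from the separated molecules. On the order of the two barriers, the blind forecast that the cyclopropyl member would have the lower barrier does not hold: the barrier in electronic energy above the separated molecules at ωB97M-V/def2-TZVP//B3LYP-D3(BJ)/def2-SVP in the gas phase for the cyclopropyl member, 8.2 kcal/mol, is higher than that for the ethoxy member, 5.9 kcal/mol. The blind forecast of 3.0 kcal/mol for the gap by which the cyclopropyl member would lie below the other, both barriers taken in electronic energy above the separated molecules at ωB97M-V/def2-TZVP//B3LYP-D3(BJ)/def2-SVP in the gas phase, came out 5.3 kcal/mol too large. In the calculation, the barrier in electronic energy above the separated molecules at ωB97M-V/def2-TZVP//B3LYP-D3(BJ)/def2-SVP in the gas phase of the ethoxy member lies 2.3 kcal/mol below that of the cyclopropyl member.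

Now to each transition state. The bond orders are of Wiberg's kind, in the IAO basis, at B3LYP-D3(BJ)/def2-SVP. The transition state is early in both members. C7-C2 is the bond to ask about here: it ends on the very carbon that holds the varied group. The two members are about the same in the mean share of their change in bond order that the two forming bonds have made and the share of its change in bond order that C7-C2 has made, all at the transition state. Then comes C6-C1, at the alkyne's hydrogen-bearing carbon, one atom away from the varied group: the share of its change in bond order that C6-C1 has made at the transition state of the cyclopropyl member, 21%, is larger than that at the transition state of the ethoxy member, 15%. Within the cyclopropyl member, C6-C1 and C7-C2 are about equally far along at the transition state of the cyclopropyl member. On how evenly the two forming bonds move, the cyclopropyl member shows a synchronicity of 0.92 at the transition state of the cyclopropyl member, and the ethoxy member shows a synchronicity of 0.87 at the transition state of the ethoxy member.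

Computed for the whole step, the reaction energy in electronic energy between the separate, relaxed molecules of the two sides at ωB97M-V/def2-TZVP//B3LYP-D3(BJ)/def2-SVP in the gas phase for the ethoxy member, -106.5 kcal/mol, is lower than that for the cyclopropyl member, -94.6 kcal/mol. The calculation adds a second look at the two barriers: the barrier in electronic energy above the separated molecules at B3LYP-D3(BJ)/def2-SVP in the gas phase for the cyclopropyl member, 5.8 kcal/mol, is higher than that for the ethoxy member, 2.9 kcal/mol.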